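`C[C@H](C1CCC1)[CH:8]=[O+:6][BH3-:7]`

H7-C8 has to form and B7-H7 has to break, in this reaction: `C[C@H](C1CCC1)[CH:8]=[O+:6][BH3-:7]>>C[C@H](C1CCC1)[CH2:8][O:6][BH2:7]`.

The step drawn here, read from left to right, is a hydride shift from boron to carbon in the Lewis adduct of a borane and a carbonyl compound.

The reactant is an aldehyde bound through its oxygen to boron: O6 carries a formal plus charge and a double bond to C8, and B7 carries a formal minus charge and three hydrogens, H7 among them. C8 holds one hydrogen of its own and one carbon neighbour, a stereocentre bearing a methyl group, a hydrogen and a cyclobutyl ring. H7 passes from B7 to C8. C8-O6 drops to a single bond. In the product, C8 bears two hydrogens, O6 links C8 and B7, B7 has two hydrogens, and neither O6 nor B7 carries a formal charge.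

The level is B3LYP-D3(BJ)/def2-SVP throughout, and the kind of energy is electronic; the zero of every barrier is the reactant at its lowest located minimum; no structure was relaxed in a solvent model: each such model acts on the gas-phase geometries as they are.

This step's barrier stands at 15.8 kcal/mol in the gas phase and at 19.0 kcal/mol in a conductor-like polarizable continuum model of acetonitrile; that makes a shift of +3.2 kcal/mol.

With 257 steps of this class counted, the median of the shifts is +2.8 kcal/mol, and +2.0 kcal/mol to +3.4 kcal/mol is the span of eight in ten; this step, itself counted, lies within that span.

If a further step of this class is in question, add 2.8 kcal/mol to the value in the gas phase, and the result estimates that step's barrier in the conductor-like model of acetonitrile; that estimate has a margin of 0.8 kcal/mol, the farthest that the span runs from its median; the margin tells how well the one medium's barrier can stand in for the other's, nothing on the continuum model's accuracy.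

Worked through for this step, 15.8 kcal/mol plus 2.8 kcal/mol equals 18.6 kcal/mol, while the conductor-like model of acetonitrile gives 19.0 kcal/mol, and that leaves 0.4 kcal/mol, inside the margin; the barrier in the gas phase, left as it is, lies 3.2 kcal/mol from the value computed in the conductor-like model of acetonitrile.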